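`c1ccc([C:3]#[N+:5][CH2-:6])cc1.N#C/[CH:2]=[CH:8]\C#N`

One change separates the two reactions: the phenyl group on C3 becomes a 4-nitrophenyl group. Everything else stays. I write out the phenyl member: `c1ccc([C:3]#[N+:5][CH2-:6])cc1.N#C/[CH:2]=[CH:8]\C#N>>N#C[C@H:2]1[C:3](c2ccccc2)=[N:5][CH2:6][C@H:8]1C#N`. Then the 4-nitrophenyl member: `O=[N+]([O-])c1ccc([C:3]#[N+:5][CH2-:6])cc1.N#C/[CH:2]=[CH:8]\C#N>>N#C[C@H:2]1[C:3](c2ccc([N+](=O)[O-])cc2)=[N:5][CH2:6][C@H:8]1C#N`.

I read the drawing. In `c1ccc([C:3]#[N+:5][CH2-:6])cc1`, the atoms C3, N5 and C6 form a chain. The partner `N#C/[CH:2]=[CH:8]\C#N` brings C2 and C8, joined by a double bond. C3-C2 forms. C6-C8 forms. C2-C8 drops to a single bond. C3-N5 drops from a triple to a double bond. The product ring holds C2, C3, N5, C6 and C8.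

Where is the change? The aryl ring hangs on C3, an atom that gains a bond. The nitro group stands further off, on that aryl ring. What does it do to the barrier? What happens to C3-C2 at the transition state? What happens to C6-C8?

I need energies now. I fix the convention: the level is ωB97M-V/def2-TZVP//B3LYP-D3(BJ)/def2-SVP in the gas phase, the energies are given in electronic energy and a barrier is counted from the separated molecules, unless something else is named. Now the barrier. From the phenyl member to the 4-nitrophenyl member the barrier in electronic energy above the separated molecules at ωB97M-V/def2-TZVP//B3LYP-D3(BJ)/def2-SVP in the gas phase goes up by 1.3 kcal/mol, from -5.7 kcal/mol to -4.4 kcal/mol.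

I turn to the transition states. The group stands on C3. The next bond to ask about is C3-C2. I fix one convention for the bonds as well: by bond order is meant the Wiberg bond order in the IAO basis, at B3LYP-D3(BJ)/def2-SVP. How far has C3-C2 come in each member, and how far has C6-C8? The two members are about the same in the C3-C2 distance, the share of its change in bond order that C3-C2 has made and the share of its change in bond order that C6-C8 has made, all at the transition state.

Now the length of C6-C8. C6-C8 at the transition state of the phenyl member, 2.52 Å, is longer than that bond at the transition state of the 4-nitrophenyl member, 2.48 Å.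

I set the two forming bonds side by side within each member. In the phenyl member, C6-C8 at the transition state of the phenyl member, 2.52 Å, is longer than C3-C2, 2.40 Å. I check their progress: C3-C2 and C6-C8 are about equally far along at the transition state of the phenyl member. I do the same for the other member. Here, C3-C2 at the transition state of the 4-nitrophenyl member, 2.38 Å, is shorter than C6-C8, 2.48 Å. And C6-C8 and C3-C2 are about equally far along at the transition state of the 4-nitrophenyl member.

Where on the path do these saddle points lie? The transition state is early in both members.

Where does the step end? The reaction energy in electronic energy between the separate, relaxed molecules of the two sides at ωB97M-V/def2-TZVP//B3LYP-D3(BJ)/def2-SVP in the gas phase for the phenyl member, -76.6 kcal/mol, and that for the 4-nitrophenyl member, -76.0 kcal/mol, are about the same.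

One pair of barriers remains. The barrier in electronic energy above the separated molecules at B3LYP-D3(BJ)/def2-SVP in the gas phase for the phenyl member, -9.1 kcal/mol, is lower than that for the 4-nitrophenyl member, -7.1 kcal/mol.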